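Trust only what the drawing shows, and begin at the reactant end of the path. Two molecules stand there, `C#[N+][N-]c1ccccc1` and `C#Cc1cccnc1`. The step as drawn, with labels on the reacting atoms, is `c1ccc([N-:2][N+:7]#[CH:9])cc1.c1cncc([C:5]#[CH:3])c1>>c1ccc(-[n:2]2[n:7][cH:9][c:5](-c3cccnc3)[cH:3]2)cc1`. As drawn, from left to right, this step is a 1,3-dipolar cycloaddition of a nitrile imine to an alkyne.

Read the left side atom by atom. N2 carries a phenyl ring and a formal negative charge. It is bonded to N7, which carries a formal positive charge. N7 is triple-bonded to C9, a carbon with one hydrogen. In the other molecule, C5 carries a pyridine ring and is triple-bonded to C3, a carbon with one hydrogen.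

Now the right side: `c1ccc(-[n:2]2[cH:3][c:5](-c3cccnc3)[cH:9][n:7]2)cc1` has a five-membered ring with two nitrogen atoms, the phenyl ring on one nitrogen and the pyridine ring on a carbon. N2, N7, C9, C5 and C3 are the atoms of that ring. Two bonds form to close it, C9-C5 and N2-C3. C9-N7 and C5-C3, drawn as triple bonds on the left, stand in the ring on the right.

The drawing settles which atoms end up bonded. It gives no energy and no distance along the way; for those the calculation must speak.

Two conventions come now. The level is B3LYP-D3(BJ)/def2-SVP in the gas phase, the energies are given in electronic energy and a barrier is counted from the complex of the two partners, unless something else is named. Charges are IAO charges and bond orders are Wiberg bond orders in the IAO basis.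

What do C9-C5 and N2-C3 measure near the start of the stretch in which the bonds change? 3% of the way along the stretch of the path in which the bonds change, the electronic energy at B3LYP-D3(BJ)/def2-SVP in the gas phase lies 8.7 kcal/mol above the complex of the two partners; C9-C5 measures 2.63 Å (bond order 0.07), N2-C3 measures 2.56 Å (0.07).

Where does the transition state lie? 22% of the stretch of the path in which the bonds change lies before the transition state. How far have the bond changes come there? Judged by how far the bond changes have come at the transition state, 16% on average (under 40% early, over 60% late), the transition state is early; the per cent of the stretch says where it lies on the way, which is another measure.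

A position on the way is one thing and a height another. How high is that summit? The calculation finds a barrier that comes to 11.5 kcal/mol above the complex of the two partners, in electronic energy at B3LYP-D3(BJ)/def2-SVP in the gas phase. Beside it stands a barrier that comes to 13.5 kcal/mol above the complex of the two partners, in electronic energy at ωB97M-V/def2-TZVP//B3LYP-D3(BJ)/def2-SVP in the gas phase.

The path runs in one stage.

A second check concerns the same atoms: C9 and C5, N2 and C3. What do C9-C5 and N2-C3 measure further along? 76% of the way along the stretch of the path in which the bonds change, the electronic energy at B3LYP-D3(BJ)/def2-SVP in the gas phase lies 43.6 kcal/mol below the complex of the two partners; C9-C5 measures 1.52 Å (bond order 1.08), N2-C3 measures 1.85 Å (0.88).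

At 76% of that stretch the path is not yet at its end: the energy there lies 58.6 kcal/mol above the minimum at the product end of the path. The step as a whole has a reaction energy of -102.2 kcal/mol between the minima at the two ends of the path, in electronic energy at B3LYP-D3(BJ)/def2-SVP in the gas phase.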